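Which bonds between the labelled atoms have to be made and broken in `C[C:1]1=[C:5](C)[C@@H:7](C2CC2)[C:6]1=O>>C[C:1](/[C:5](C)=[CH:7]\C1CC1)=[C:6]=O`, and what stands on each side of the step?

As drawn, from left to right, this step is an electrocyclic ring opening of a cyclobutenone to a vinylketene.

C6-C7 has to be broken. No bond has to be made between atoms that stand apart in the reactant. The reactant is a four-membered carbon ring of C1, C5, C7 and C6, with C1-C5 as its double bond and C6 as its carbonyl carbon. The three ring bonds that remain change their drawn order: C1-C5 drops to a single bond, C5-C7 rises to a double bond, and C6-C1 rises to a double bond. The product is an open chain, with C6 as the ketene carbon that bears the oxygen, C1 as the other ketene carbon, and C5-C7 as the vinyl double bond. C1 and C5 each carry a methyl group. C7 carries a cyclopropyl group and one hydrogen; it is a stereocentre in the reactant as drawn and a doubly bonded carbon in the product. Across the C5-C7 double bond of the product, as drawn, the cyclopropyl group and C1 stand on the same side.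

The geometries, the harmonic frequencies and the energies all come from one level, B3LYP-D3(BJ)/def2-SVP in the gas phase; the class is one in which one molecule becomes another; both reaction energies are differences between the reactant and the product, each at its lowest located minimum, product side less reactant side; 298.15 K, every species an ideal gas at 1 atm. This step has an electronic reaction energy of 5.1 kcal/mol; in free energy it stands at 3.7 kcal/mol: a correction of -1.4 kcal/mol. The number of molecules stays the same, so translation and nearly all rotation carry over: the entropy term alone comes to -1.2 kcal/mol; zero-point energy and thermal enthalpy make up the other -0.2 kcal/mol of the correction. Class aside, over 14,077 computed steps in which one molecule becomes another, none larger than 26 non-hydrogen atoms, the median of the corrections is 0.0 kcal/mol and four in five fall between -1.7 kcal/mol and +2.8 kcal/mol; so a step of no known class is estimated by its electronic reaction energy unchanged, with 2.8 kcal/mol as the margin. -1.8 kcal/mol is the median correction of 919 counted steps of this one class; four in five of them lie from -2.7 kcal/mol to -0.9 kcal/mol; this step lies inside that range. The class's rule gives a further step's reaction energy in free energy as its electronic reaction energy less 1.8 kcal/mol, give or take 0.9 kcal/mol, that range's farthest reach from its median; the two margins come from how far the corrections scatter; the error of the level itself is in neither. Here the rule by the count of molecules leaves 5.1 kcal/mol as it stands, and the calculation gives 3.7 kcal/mol: a gap of 1.4 kcal/mol, inside that rule's margin of 2.8 kcal/mol. The class's rule, worked likewise: 5.1 kcal/mol less 1.8 kcal/mol gives 3.3 kcal/mol, 0.4 kcal/mol from the computed 3.7 kcal/mol, inside the class's margin of 0.9 kcal/mol; here the class's rule comes nearer.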